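At the reactant end of the path no bond has started to change, and the whole step can be read off the drawing: `C[N-:6][N+:4]#[C:7]C(F)(F)F.CNC(=O)[CH:1]=[CH2:9]>>CNC(=O)[C@@H:1]1[C:7](C(F)(F)F)=[N:4][N:6](C)[CH2:9]1`. As drawn, from left to right, this step is a 1,3-dipolar cycloaddition of a nitrile imine to an alkene.

Take the nitrile imine, `C[N-:6][N+:4]#[C:7]C(F)(F)F`, atom by atom. Three atoms of it take part: N6, N4 and C7. N6 carries the formal minus charge and a methyl group. N4, in the middle, carries the formal plus charge and no substituent of its own. It is joined to N6 by a single bond as drawn and to C7 by a triple bond. C7 carries a trifluoromethyl group, so three fluorines stand on the carbon right next to the reacting end.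

The other partner, `[CH2:9]=[CH:1]C(=O)NC`, is an alkene with a secondary amide on it. Its double bond runs between C1 and C9. C1 carries one hydrogen and the carbonyl carbon of the amide, whose nitrogen bears a methyl group and one hydrogen. C9 is a bare methylene end, with two hydrogens and no substituent.

Now mark the changes with a pencil. Two bonds form: C7-C1 joins the carbon bearing the trifluoromethyl group to the carbon bearing the amide, and N6-C9 joins the methylated nitrogen to the methylene end. C1-C9 drops to a single bond. C7-N4 is drawn triple in the nitrile imine and double in the product. No bond breaks outright in the drawing. At the saddle point the reacting atoms N6, N4, C7, C1 and C9 make a ring of five atoms, and the calculation has the amide carbonyl group s-cis to the C1-C9 double bond.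

The product, `CNC(=O)[C@H:1]1[CH2:9][N:6](C)[N:4]=[C:7]1C(F)(F)F`, is a neutral five-membered ring of two nitrogens and three carbons. Go round it: N6 with its methyl group, N4, C7 with the trifluoromethyl group, C1 with the amide, C9 as a ring methylene, and back to N6. The formal charges of N6 and N4 are gone in the drawing. C7 has its double bond to N4, and C1, holding one hydrogen, is drawn as a stereocentre with one configuration.

Counted from the complex of the two partners, the energies are electronic, at B3LYP-D3(BJ)/def2-SVP in the gas phase; how far a bond has come is measured by the share made of its change in Wiberg bond order from end to end of the path. 5.5 kcal/mol is the barrier, -63.6 kcal/mol the reaction energy. The saddle point in numbers: C7-C1 2.40 Å (bond order 0.21) and N6-C9 2.36 Å (bond order 0.22). 22%: so far, on the mean, the two forming bonds have come at the saddle point; over 273 steps of the class, computed alike, the median is 23%, and the middle eight tenths run from 19% to 26%: this step lies inside that span. Halved at the median of their reaction energies, -56.0 kcal/mol, these steps show a median of 22% at the saddle points of the more downhill half and of 25% in the other half: in this class the bonds have come less far at the saddle points of the more downhill steps; this step is of the more downhill half. Three classes computed alike, in the order of their median reaction energies, each with that median and with the median of how far the bonds have come at its saddle points: this step's own class, 273 steps: -56.0 kcal/mol, 23%; 299 steps of the kind a 1,3-dipolar cycloaddition of a sulfine (a thiocarbonyl oxide) to an alkene: -30.6 kcal/mol, 37%; 58 steps of the kind a 1,5-electrocyclisation of a vinyldiazo compound to a 3H-pyrazole: -2.4 kcal/mol, 41%. On a next step of this step's class allow for 4 points to either side of the class's median: eight of ten or more of its steps lie within that; less far the more downhill that next step is. At the more reliable ωB97M-V/def2-TZVP the median reaction energy for the 1,3-dipolar cycloaddition of a sulfine to an alkene would be about -27 kcal/mol in place of -30.6 kcal/mol. At ωB97M-V/def2-TZVP the median reaction energy for the 1,5-electrocyclisation of a vinyldiazo compound to a 3H-pyrazole would be about -9 kcal/mol in place of -2.4 kcal/mol.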